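`CN1[CH2:5][CH:2]=[C:3](c2ccccc2F)[CH2:1]1`

A methyl group sits on the ring nitrogen, and that nitrogen is bonded to both C1 and C5 in `CN1[CH2:5][CH:2]=[C:3](c2ccccc2F)[CH2:1]1>>Cn1[cH:5][cH:2][c:3](-c2ccccc2F)[cH:1]1.[H][H]`. A fluorophenyl group sits on C3, its fluorine ortho to the bond that joins the benzene ring to C3. As drawn, from left to right, this step is a loss of dihydrogen from a five-membered ring (a 1,4-elimination across the ring).

What is the reactant? The reactant `CN1[CH2:5][CH:2]=[C:3](c2ccccc2F)[CH2:1]1` is a five-membered ring of one nitrogen and four carbons, running from the nitrogen through C5, C2, C3 and C1 back to the nitrogen. The one double bond in this ring joins C2 to C3.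

What does each reacting carbon carry? C5 and C1 are methylene carbons, each with two hydrogens. H5 is one of the pair on C5, and H1 is one of the pair on C1. C2 carries a single hydrogen. C3 carries the fluorophenyl group and has no hydrogen.

Which bonds to hydrogen change? H5-C5 breaks and C1-H1 breaks. The other hydrogen on each of these two carbons stays on its carbon. The new bond H5-H1 forms between the two departing hydrogens, and it makes the second product, `[H][H]`.

What stays as it was? The five ring atoms remain bonded in the same sequence, and the methyl group and the fluorophenyl group remain on their atoms.

What is new in the product `Cn1[cH:5][cH:2][c:3](-c2ccccc2F)[cH:1]1`? Written with alternating bonds, C5-C2 and C3-C1 each rise to a double bond, and C2-C3 drops to a single bond. C5, C2 and C1 each bear one hydrogen, and C3 bears the fluorophenyl group.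

Barriers from the reactant at its lowest located minimum, in electronic energy, in the gas phase, on geometries optimised at B3LYP-D3(BJ)/def2-SVP. This step's barrier is 45.8 kcal/mol at B3LYP-D3(BJ)/def2-SVP and 47.9 kcal/mol at ωB97M-V/def2-TZVP: it moves by +2.1 kcal/mol. The class's own record, 149 steps computed alike: a median move of +2.8 kcal/mol, eight of ten from +2.2 kcal/mol to +3.6 kcal/mol: this step lies under the lower end of that span. Add the class's median to a barrier at B3LYP-D3(BJ)/def2-SVP: in eight of ten or more of these steps the sum lay within 0.8 kcal/mol of the barrier at ωB97M-V/def2-TZVP; on a next step of the class allow for as much. Held against this step: the sum, 48.6 kcal/mol, lies 0.7 kcal/mol from the barrier at ωB97M-V/def2-TZVP, 47.9 kcal/mol: inside the allowance.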